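In the imine `C/[CH:5]=[N:1]/C`, a methyl group sits on N1 and another on C5, and C5 also bears one hydrogen. In propane `C[CH2:6][CH3:9]`, C6 is the central carbon with a methyl group on it, and C9 is the terminal carbon next to it. The reaction as drawn is `C/[N:1]=[CH:5]/C.C[CH2:6][CH3:9]>>C[CH:6]=[CH2:9].C[NH:1][CH2:5]C`.

Which bonds must change? H6 leaves C6 and H9 leaves C9, so C6-H6 and C9-H9 break, and H6-C5 and H9-N1 form. C6-C9 rises to a double bond and C5-N1 drops to a single bond. At the transition state the reacting atoms form a ring of six atoms.

The forecaster reasoned that taking two hydrogens from propane would cost more than adding two to the carbon-nitrogen double bond would return. It concluded that the transition state would be late, with both carbon-hydrogen bonds largely broken. The forecaster reasoned that the saturated alkane and that cost would fix the height of the barrier. It expected the hydrogen from C9 to move to N1 with proton character and the hydrogen from C6 to move to C5 with hydride character. The transfer to N1 was expected to run ahead of the transfer to C5. It thought both would still pass in one concerted stage over a single transition state.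

Now the calculation. What follows is electronic energy at B3LYP-D3(BJ)/def2-SVP in the gas phase wherever nothing else is named, with each barrier counted from the complex of the two partners. Bond orders are Wiberg bond orders in the IAO basis.

What do H6-C5, H9-N1, C6-H6 and C9-H9 look like near the start of the stretch in which they change? 2% into the stretch of the path in which the bonds change, the electronic energy at B3LYP-D3(BJ)/def2-SVP in the gas phase stands at 17.3 kcal/mol above the complex of the two partners; H6-C5 is 1.87 Å long (bond order 0.05), H9-N1 is 1.85 Å long (0.06), C6-H6 is 1.09 Å long (0.90), C9-H9 is 1.10 Å long (0.90).

Where along that stretch does the transition state lie? The transition state lies at 56% of the stretch of the path in which the bonds change. How high is that saddle point? The climb comes out as a 49.0 kcal/mol barrier in electronic energy above the complex of the two partners at B3LYP-D3(BJ)/def2-SVP in the gas phase. Beside it stands a 56.1 kcal/mol barrier in electronic energy above the complex of the two partners at ωB97M-V/def2-TZVP//B3LYP-D3(BJ)/def2-SVP in the gas phase. On the height, the blind forecast of 52.0 kcal/mol for the barrier in electronic energy above the complex of the two partners at B3LYP-D3(BJ)/def2-SVP in the gas phase was 3.0 kcal/mol too high. As to its place on the path, the blind forecast that the transition state would be late does not hold: judged by how far the bond changes have come, the transition state is central.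

Do the four bonds to H9 and H6 change in one sweep, or in separate stages? The forecast that the path would run in one stage holds: along the path the bonds change in one stage. And where do C9-H9 and H9-N1 pass their midpoints? C9-H9 reaches half of its change at 51% of the stretch of the path in which the bonds change, and H9-N1 reaches half of its change at 52% of that stretch. What of C6-H6 and H6-C5? C6-H6 reaches half of its change at 57% of that stretch, and H6-C5 reaches half of its change at 57% of that stretch. The blind forecast that H9-N1 would change before H6-C5 along the path stays open: the calculation does not settle it. How do C9-H9 and C6-H6 compare at the saddle point? C9-H9 is further along than C6-H6 at the transition state.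

How do H6-C5 and H9-N1 stand near the far end of the stretch? 96% into the stretch of the path in which the bonds change, the electronic energy at B3LYP-D3(BJ)/def2-SVP in the gas phase stands at 26.4 kcal/mol above the complex of the two partners; H6-C5 is 1.11 Å long (bond order 0.87), H9-N1 is 1.03 Å long (0.86), C6-H6 is 1.84 Å long (0.07), C9-H9 is 1.87 Å long (0.06).

The point at 96% of that stretch is not the path's end: its energy stands 14.9 kcal/mol above the minimum at the product end of the path. The calculation gives a reaction energy of 11.5 kcal/mol in electronic energy between the minima at the two ends of the path at B3LYP-D3(BJ)/def2-SVP in the gas phase.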